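`O=[N+]([O-])c1cccc([N:2]=[N+:8]=[N-:6])c1.N#C/[CH:3]=[CH:1]\C#N`

We have two bonds to make, N2-C3 and N6-C1, and nothing on the drawing breaks outright: `O=[N+]([O-])c1cccc([N:2]=[N+:8]=[N-:6])c1.N#C/[CH:3]=[CH:1]\C#N>>N#C[C@H:3]1[N:2](c2cccc([N+](=O)[O-])c2)[N:8]=[N:6][C@H:1]1C#N`. The step drawn here, read from left to right, is a 1,3-dipolar cycloaddition of an azide to an alkene.

Let us read the structures slowly. N2 carries the benzene ring with the nitro group and stands at one end of the azide, N6 stands at the other end, and N8 is the atom between them. C3 and C1 are the two alkene carbons, and each of them bears a cyano group. In the product N2-N8 drops to a single bond, and C3-C1 drops to a single bond as well. The drawn product holds a ring of five atoms, with N2, N8, N6, C1 and C3 as its members. At the saddle point the reacting atoms form a ring of five atoms.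

The saddle point and the minima on both sides are optimised at B3LYP-D3(BJ)/def2-SVP, and each of the other levels we discuss is a single point on those structures. Here the level is B3LYP-D3(BJ)/def2-SVP in the gas phase, energies are told in electronic energy and a barrier is measured from the separated molecules, save where something else is named. So we have three questions for the board. How high is the barrier at the geometry's own level? What does going to each of the other levels do to that number? And what reaction energy does each level give?

Four other levels are on our list, and we take the shifts one at a time. Two of the four share a functional and differ in basis set, so we treat those as a pair. For the first of that pair, set against B3LYP-D3(BJ)/def2-SVP, M06-2X/6-311+G(d,p)//B3LYP-D3(BJ)/def2-SVP raises the barrier, counted from the separated molecules, by 3.8 kcal/mol; both barriers are in electronic energy in the gas phase. For the second, set against B3LYP-D3(BJ)/def2-SVP, M06-2X/def2-TZVP//B3LYP-D3(BJ)/def2-SVP raises the barrier, counted from the separated molecules, by 7.4 kcal/mol; both barriers are in electronic energy in the gas phase. The third level on our list keeps the basis set of the geometry's own level: set against B3LYP-D3(BJ)/def2-SVP, PBE0-D3(BJ)/def2-SVP//B3LYP-D3(BJ)/def2-SVP moves the barrier, counted from the separated molecules, by 1.0 kcal/mol: the two values count as about the same; both barriers are in electronic energy in the gas phase. For the last of the four, set against B3LYP-D3(BJ)/def2-SVP, ωB97X-D/6-311+G(d,p)//B3LYP-D3(BJ)/def2-SVP raises the barrier, counted from the separated molecules, by 4.4 kcal/mol; both barriers are in electronic energy in the gas phase.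

Now the barriers themselves, in that same sequence of levels. The calculation gives a 15.1 kcal/mol barrier at B3LYP-D3(BJ)/def2-SVP in the gas phase, in electronic energy, above the separated molecules. The first single point yields an 18.9 kcal/mol barrier at M06-2X/6-311+G(d,p)//B3LYP-D3(BJ)/def2-SVP in the gas phase, in electronic energy, above the separated molecules. The second yields a 22.5 kcal/mol barrier at M06-2X/def2-TZVP//B3LYP-D3(BJ)/def2-SVP in the gas phase, in electronic energy, above the separated molecules. On the third line of the board we write a 14.1 kcal/mol barrier at PBE0-D3(BJ)/def2-SVP//B3LYP-D3(BJ)/def2-SVP in the gas phase, in electronic energy, above the separated molecules. The fourth line carries a 19.5 kcal/mol barrier at ωB97X-D/6-311+G(d,p)//B3LYP-D3(BJ)/def2-SVP in the gas phase, in electronic energy, above the separated molecules.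

That leaves the third question, and we keep the levels in their sequence. We start the column with a reaction energy of -14.7 kcal/mol at B3LYP-D3(BJ)/def2-SVP in the gas phase, in electronic energy, between the separate, relaxed molecules of the two sides. Next comes a reaction energy of -19.0 kcal/mol at M06-2X/6-311+G(d,p)//B3LYP-D3(BJ)/def2-SVP in the gas phase, in electronic energy, between the separate, relaxed molecules of the two sides. The following entry is a reaction energy of -15.4 kcal/mol at M06-2X/def2-TZVP//B3LYP-D3(BJ)/def2-SVP in the gas phase, in electronic energy, between the separate, relaxed molecules of the two sides. Then we write down a reaction energy of -22.2 kcal/mol at PBE0-D3(BJ)/def2-SVP//B3LYP-D3(BJ)/def2-SVP in the gas phase, in electronic energy, between the separate, relaxed molecules of the two sides. The column closes with a reaction energy of -18.8 kcal/mol at ωB97X-D/6-311+G(d,p)//B3LYP-D3(BJ)/def2-SVP in the gas phase, in electronic energy, between the separate, relaxed molecules of the two sides.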